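Where does the transition state lie on the way from this azide and this alkene to the ring, and how high is it?

The ring in which the bonds change has five atoms, and the labelled reaction names them: `COC[N:1]=[N+:4]=[N-:2].CCO[CH:8]=[C:6](C)C>>CCO[C@@H:8]1[N:2]=[N:4][N:1](COC)[C:6]1(C)C`. The step drawn here, read from left to right, is a 1,3-dipolar cycloaddition of an azide to an alkene.

Walk around that ring. N1, N4 and N2 are the three nitrogens of the azide, with N4 in the middle carrying the positive formal charge and N2 at the end carrying the negative one. N1 is the nitrogen that bears the methoxymethyl group. C6 and C8 are the two carbons of the alkene: C6 carries two methyl groups, and C8 carries the ethoxy group and one hydrogen.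

Two bonds form, and the labels tell which atoms meet: N1-C6 joins the nitrogen bearing the methoxymethyl group to the carbon with the two methyl groups, and N2-C8 joins the end nitrogen to the carbon with the ethoxy group. In the drawn product, C6-C8 drops to a single bond and N1-N4 drops to a single bond. There N1 stands in the ring between N4 and C6, and C8 stands between N2 and C6, with the ethoxy group still on C8.

Two things stay open: the place of the transition state on the path, and the height of the climb to it. To follow the atoms we need numbers, and the numbers come with conventions. For everything that comes, energies are given in electronic energy at B3LYP-D3(BJ)/def2-SVP in the gas phase and a barrier is counted from the complex of the two partners, unless something else is named. In the same way, bond orders are Wiberg bond orders in the IAO basis and charges are IAO charges.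

Look at the distances N1-C6 and N2-C8: at 2% of the stretch of the path in which the bonds change, the electronic energy at B3LYP-D3(BJ)/def2-SVP in the gas phase is 12.7 kcal/mol above the complex of the two partners, with N1-C6 at 2.53 Å (bond order 0.05), N2-C8 at 2.56 Å (0.06).

Where, then, does the transition state lie? The transition state lies at 41% of the stretch of the path in which the bonds change.

How far have the bond changes come there? Judged by how far the bond changes have come at the transition state, 35% on average (under 40% early, over 60% late), the transition state is early; the per cent of the stretch says where it lies on the way, which is another measure.

And how high is it? The climb comes out as a 22.3 kcal/mol barrier at B3LYP-D3(BJ)/def2-SVP in the gas phase, in electronic energy, above the complex of the two partners. Beside it stands a 27.5 kcal/mol barrier at ωB97M-V/def2-TZVP//B3LYP-D3(BJ)/def2-SVP in the gas phase, in electronic energy, above the complex of the two partners.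

Along the path the bonds change in one stage.

Back at N1-C6 and N2-C8, at 50% of the stretch of the path in which the bonds change, the electronic energy at B3LYP-D3(BJ)/def2-SVP in the gas phase is 21.3 kcal/mol above the complex of the two partners, with N1-C6 at 2.10 Å (bond order 0.40), N2-C8 at 2.02 Å (0.48). The point at 50% of that stretch is not the path's end: its energy stands 40.0 kcal/mol above the minimum at the product end of the path. The calculation gives a -18.7 kcal/mol reaction energy at B3LYP-D3(BJ)/def2-SVP in the gas phase, in electronic energy, between the minima at the two ends of the path.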